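`COc1ccc([N:7]=[N+:3]=[N-:8])cc1.C/[CH:4]=[CH:2]/C=O`

Let us put the bonds on the board. N7-C4 forms, and N8-C2 forms. These are the two new bonds, and they join the azide `COc1ccc([N:7]=[N+:3]=[N-:8])cc1` to the alkene carbons of `C/[CH:4]=[CH:2]/C=O`. In the azide, N7 bears the aryl ring, N3 is the middle nitrogen with the formal positive charge, and N8 is the terminal nitrogen with the formal negative charge. In the enal, C4 bears the methyl group and C2 bears the aldehyde group. As the product is drawn, C4-C2 drops to a single bond, and N7-N3 drops to a single bond. What we arrive at is `COc1ccc([N:7]2[N:3]=[N:8][C@@H:2](C=O)[C@@H:4]2C)cc1`, where the methyl carbon is attached to the aryl nitrogen and the aldehyde carbon to the other end of the nitrogen chain.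

At the saddle point the reacting atoms N7, N3, N8, C2 and C4 form a ring of five atoms, and the aldehyde carbonyl group is s-cis to the reacting C4-C2 double bond. The saddle point and the minima on both sides are optimised at B3LYP-D3(BJ)/def2-SVP in the gas phase. Each of the other levels we look at is a single point on those geometries.

Now the questions for the board. How high is the barrier at the level of the geometries? What do the two other levels make of this same saddle point? And by how much does each one stand apart from the geometry's own level?

Our convention for the energies is this: barriers are counted from the separated molecules; unless something else is named they are given in electronic energy, in the gas phase, at B3LYP-D3(BJ)/def2-SVP.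

For the climb to this saddle point we write down an 11.0 kcal/mol barrier in electronic energy above the separated molecules at B3LYP-D3(BJ)/def2-SVP in the gas phase. Next on the board comes a 19.3 kcal/mol barrier in electronic energy above the separated molecules at M06-2X/def2-TZVP//B3LYP-D3(BJ)/def2-SVP in the gas phase. The third entry is a 10.7 kcal/mol barrier in electronic energy above the separated molecules at PBE0-D3(BJ)/def2-SVP//B3LYP-D3(BJ)/def2-SVP in the gas phase.

The reaction energies get their own corner. At the geometry's own level we have a -22.8 kcal/mol reaction energy in electronic energy between the separate, relaxed molecules of the two sides at B3LYP-D3(BJ)/def2-SVP in the gas phase. Beside it we write a -22.6 kcal/mol reaction energy in electronic energy between the separate, relaxed molecules of the two sides at M06-2X/def2-TZVP//B3LYP-D3(BJ)/def2-SVP in the gas phase. The remaining entry is a -30.7 kcal/mol reaction energy in electronic energy between the separate, relaxed molecules of the two sides at PBE0-D3(BJ)/def2-SVP//B3LYP-D3(BJ)/def2-SVP in the gas phase.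

Now the shifts of the barrier, in the same order of levels. Set against B3LYP-D3(BJ)/def2-SVP, M06-2X/def2-TZVP//B3LYP-D3(BJ)/def2-SVP raises the barrier, counted from the separated molecules, by 8.3 kcal/mol, both in electronic energy in the gas phase. Set against B3LYP-D3(BJ)/def2-SVP, PBE0-D3(BJ)/def2-SVP//B3LYP-D3(BJ)/def2-SVP moves the barrier, counted from the separated molecules, by 0.4 kcal/mol, which counts as about the same, both in electronic energy in the gas phase.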